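How high is the barrier of the step `CCOc1cc[n:1]cc1.C=CC[CH2:4][Cl:2]>>C=CC[CH2:4][n+:1]1ccc(OCC)cc1.[Cl-:2]`, and from which starting point and at which level is that height counted?

In `CCOc1cc[n:1]cc1` the reacting atom N1 is a ring nitrogen, and an ethoxy group sits on the ring carbon opposite it. In `C=CC[CH2:4][Cl:2]` the reacting carbon C4 is a methylene carbon that bears Cl2, and its other neighbour is a second methylene group that leads on to a terminal vinyl group. Both partners are neutral as drawn. The N1-C4 bond forms and the C4-Cl2 bond breaks, which leaves a formal positive charge on N1 in `C=CCC[n+]1ccc(OCC)cc1` beside the free chloride `[Cl-]`. The step drawn here, read from left to right, is a Menshutkin-type alkylation of an azine at nitrogen by an alkyl halide.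

The forecaster pictured a concerted backside displacement at C4. The forecaster reasoned that the ethoxy group would donate electron density into the ring and raise it at N1. It expected a fairly good nucleophile from this. The forecaster judged C4 to be an open primary carbon. It expected chloride to be a poorer leaving group than bromide or iodide. The forecaster thought the vinyl group would act as a spectator. It reasoned that the polar medium should favour the developing ions over the neutral partners. For the end of the step, the forecaster expected the separated ions to lie below the neutral reactants. It reasoned that strong ion solvation would be set against the loss of a carbon-chlorine bond for a bond from carbon to a cationic nitrogen.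

For the energies that come now, barriers are counted from the separated molecules; unless something else is named they are given in electronic energy, in a conductor-like polarizable continuum model of acetonitrile, at ωB97M-V/def2-TZVP//B3LYP-D3(BJ)/ma-def2-SVP (with p functions on hydrogen); the geometries were optimised in that medium too. The climb to the saddle point comes out as a 19.9 kcal/mol barrier in electronic energy above the separated molecules at ωB97M-V/def2-TZVP//B3LYP-D3(BJ)/ma-def2-SVP (with p functions on hydrogen) in a conductor-like polarizable continuum model of acetonitrile. The blind forecast of 23.0 kcal/mol for the barrier in electronic energy above the separated molecules at ωB97M-V/def2-TZVP//B3LYP-D3(BJ)/ma-def2-SVP (with p functions on hydrogen) in a conductor-like polarizable continuum model of acetonitrile came out 3.1 kcal/mol too high.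

A second count of the same climb comes out as a 22.7 kcal/mol barrier in electronic energy above the complex of the two partners at ωB97M-V/def2-TZVP//B3LYP-D3(BJ)/ma-def2-SVP (with p functions on hydrogen) in a conductor-like polarizable continuum model of acetonitrile. The two starting points can also be compared at the level that produced the geometries. Counted from the complex of the two partners the barrier in electronic energy at B3LYP-D3(BJ)/ma-def2-SVP (with p functions on hydrogen) in a conductor-like polarizable continuum model of acetonitrile is 4.0 kcal/mol higher than counted from the separated molecules. One caution: in a basis of this size each partner borrows the other's basis functions once the two are close, which lowers the complex and the transition state by a few kcal/mol against the separated molecules (basis-set superposition).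

The level of theory is the remaining thing varied for this step. Keeping the structures of the saddle point and of the minima on both sides as B3LYP-D3(BJ)/ma-def2-SVP (with p functions on hydrogen) gave them, the barrier in electronic energy above the separated molecules in a conductor-like polarizable continuum model of acetonitrile is 13.0 kcal/mol at B3LYP-D3(BJ)/ma-def2-SVP (with p functions on hydrogen), 15.3 kcal/mol at B3LYP-D3(BJ)/def2-TZVP, 18.7 kcal/mol at PBE0-D3(BJ)/def2-TZVP, 20.1 kcal/mol at ωB97X-D/def2-TZVP and 19.9 kcal/mol at ωB97M-V/def2-TZVP.

The step closes with a -15.5 kcal/mol reaction energy in electronic energy between the separate, relaxed molecules of the two sides at ωB97M-V/def2-TZVP//B3LYP-D3(BJ)/ma-def2-SVP (with p functions on hydrogen) in a conductor-like polarizable continuum model of acetonitrile. The blind forecast of -6.0 kcal/mol for the reaction energy in electronic energy between the separate, relaxed molecules of the two sides at ωB97M-V/def2-TZVP//B3LYP-D3(BJ)/ma-def2-SVP (with p functions on hydrogen) in a conductor-like polarizable continuum model of acetonitrile came out 9.5 kcal/mol too high. The path has a -18.4 kcal/mol reaction energy in electronic energy between the minima at the two ends of the path at ωB97M-V/def2-TZVP//B3LYP-D3(BJ)/ma-def2-SVP (with p functions on hydrogen) in a conductor-like polarizable continuum model of acetonitrile. It also has a -25.7 kcal/mol reaction energy in electronic energy between the minima at the two ends of the path at B3LYP-D3(BJ)/ma-def2-SVP (with p functions on hydrogen) in a conductor-like polarizable continuum model of acetonitrile.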